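To the forecaster, the step looked like an alkene adding across a carbonyl group inside one molecule. The reactant `C[C:9](C)=[C:8](N)O[CH:7]=[O:1]` carries a double bond between C9 and C8, with two methyl groups on C9 and an amino group on C8. An oxygen atom links C8 to the formyl carbon C7, which is doubly bonded to O1. In the product `C[C:9]1(C)[O:1][CH:7]2O[C:8]21N` two new bonds are drawn. C8-C7 forms, and with the linking oxygen it makes a ring of three atoms. C9-O1 forms and makes a ring of four atoms, C9, O1, C7 and C8. The two rings share the C8-C7 edge.

The forecaster reasoned that the joining of two double bonds in a four-membered array would be electronically unfavourable. It reasoned that the amino group should push electron density toward C9, and that C9 would then have to bond to an oxygen that it pictured as already rich in electrons. The forecaster thought that the two methyl groups on C9 would also get in the way of the new carbon-oxygen bond. From these points the forecaster concluded that the barrier should be high.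

The forecaster expected the small fused rings to place the product above the reactant in energy. It reasoned that the transition state should therefore look like the product, and it guessed a late one. The forecaster argued that C8 and C7 would already be close because of the oxygen between them, so that this bond should be the more advanced of the two. It thought that O1 would have to swing in toward C9 from a greater distance, so that the carbon-oxygen contact should still be the longer one.

The geometry of the saddle point comes first. The reacting atoms form a ring of four there, and the path has a single stage. For the carbon-carbon contact the calculation gives a C8-C7 distance of 1.55 Å at the transition state, against a C8-C7 distance of 1.45 Å at the product end of the path. On this length, the blind forecast of 1.85 Å for C8-C7 at the transition state was 0.30 Å too long. For the carbon-oxygen contact the calculation gives a C9-O1 distance of 2.24 Å, against a C9-O1 distance of 1.48 Å at the product end of the path. On this length, the blind forecast of 2.05 Å for C9-O1 at the transition state was 0.19 Å too short.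

The next question is what the climb to this geometry costs. A convention is needed here: unless something else is named, an energy here is an electronic energy at B3LYP-D3(BJ)/def2-SVP in the gas phase, and a barrier is counted from the minimum at the reactant end of the path. The calculation gives a barrier of 76.8 kcal/mol in electronic energy above the minimum at the reactant end of the path at B3LYP-D3(BJ)/def2-SVP in the gas phase. On the height, the blind forecast of 48.0 kcal/mol for the barrier in electronic energy above the minimum at the reactant end of the path at B3LYP-D3(BJ)/def2-SVP in the gas phase was 28.8 kcal/mol too low. The two ends of the path are separated by a reaction energy in electronic energy between the minima at the two ends of the path at B3LYP-D3(BJ)/def2-SVP in the gas phase that comes to 40.1 kcal/mol.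

What remains is how far the bonding has come at the saddle point. In what comes next, the charges are IAO charges and the bond orders are of Wiberg's kind, in the IAO basis. According to the calculation, C8-C7 has made 77% of its change in bond order at the transition state, while C9-O1 has made 29% of its change in bond order. For the other two bonds of the four-membered ring the calculation gives a C8-C9 bond order of 1.04 and a C7-O1 bond order of 1.33. In the calculation, the two forming bonds have made 53% of their change in bond order on average. On the position of the saddle point along the path, the blind forecast that the transition state would be late does not hold: the saddle point is central.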